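Look at what is drawn before you think about any energy: `F[C:5]([CH:7]=[CH2:9])=[CH2:2].Fc1c(F)c(F)c(C[CH:4]=[O:6])c(F)c1F>>Fc1c(F)c(F)c(C[C@H:4]2[CH2:9][CH:7]=[C:5](F)[CH2:2][O:6]2)c(F)c1F`. The fluorinated diene `F[C:5]([CH:7]=[CH2:9])=[CH2:2]` carries its fluorine on C5, next to the end carbon C2, and its other end, C9, is joined to C7. The aldehyde `Fc1c(F)c(F)c(C[CH:4]=[O:6])c(F)c1F` offers C4 and O6. Two bonds form: C9-C4 and C2-O6. What differs between the two reactions? Only the ring on the methylene attached to C4: pentafluorophenyl here, 2-furyl in `c1coc(C[CH:4]=[O:6])c1`. The ring stands on no reacting atom and next to none; one methylene separates it from C4.

What would you predict from this? The forecaster reasoned that the diene would be the electron-rich partner and that the aldehyde would be the electron-poor one. It reasoned that anything pulling density off C4 should lower the barrier. The forecaster expected the five fluorines of the pentafluorophenyl ring to make C4 more electrophilic through the methylene. It expected the 2-furyl ring to have a small net effect on C4. It reasoned that the saturated carbon between ring and C4 should limit the effect. The forecaster concluded that the pentafluorophenyl member should have the lower barrier and that a definite gap should separate the two.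

Unless something else is named, barriers are counted from the separated molecules and given in electronic energy, in the gas phase, at ωB97M-V/def2-TZVP//B3LYP-D3(BJ)/def2-SVP. Each member's transition state is the exo one; the endo paths are not compared here. On the order of the two members: the blind forecast that the pentafluorophenyl member would have the lower barrier does not hold: the barrier in electronic energy above the separated molecules at ωB97M-V/def2-TZVP//B3LYP-D3(BJ)/def2-SVP in the gas phase for the pentafluorophenyl member, 30.3 kcal/mol, is higher than that for the 2-furyl member, 28.9 kcal/mol. The blind forecast of 2.0 kcal/mol for the gap by which the pentafluorophenyl member would lie below the other, both barriers taken in electronic energy above the separated molecules at ωB97M-V/def2-TZVP//B3LYP-D3(BJ)/def2-SVP in the gas phase, came out 3.4 kcal/mol too large. Set side by side, the barrier in electronic energy above the separated molecules at ωB97M-V/def2-TZVP//B3LYP-D3(BJ)/def2-SVP in the gas phase of the pentafluorophenyl member lies 1.4 kcal/mol above that of the 2-furyl member.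

What do the transition states look like? The charges are IAO charges and the bond orders are of Wiberg's kind, in the IAO basis, at B3LYP-D3(BJ)/def2-SVP. The ring stands one methylene away from C4. The bond to ask about now is C9-C4, and then C2-O6, along with the charges on C9, C2, C4 and O6. How far has each bond come in the two members? The two members are about the same in the share of its change in bond order that C9-C4 has made, the share of its change in bond order that C2-O6 has made, the charge on C9, the charge on C2, the charge on C4 and the charge on O6, all at the transition state. Where does each transition state stand on its path? The transition state is central in both members. And where does the step end? The reaction energy in electronic energy between the separate, relaxed molecules of the two sides at ωB97M-V/def2-TZVP//B3LYP-D3(BJ)/def2-SVP in the gas phase for the 2-furyl member, -28.2 kcal/mol, is lower than that for the pentafluorophenyl member, -27.0 kcal/mol. Finally, at the level of the geometry itself, the barrier in electronic energy above the separated molecules at B3LYP-D3(BJ)/def2-SVP in the gas phase for the 2-furyl member, 23.8 kcal/mol, and that for the pentafluorophenyl member, 24.4 kcal/mol, are about the same.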